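`FC(F)(F)[N+:2](=[O:9])[O-:6].C[CH:5]=[CH2:8]`

Let us start with what both reactions share. Both begin from the same alkene, `[CH2:8]=[CH:5]C`, and both bring to it a pair of oxygens, O9 and O6, on N2. In each reaction O9-C8 forms and O6-C5 forms in the same step, while C8-C5 drops to a single bond and O9-N2 drops to a single bond. The reacting atoms form a ring of five atoms, exo in each case. The products, `C[C@H:5]1[CH2:8][O:9][N:2](C(F)(F)F)[O:6]1` and `COC(=O)[N:2]1[O:9][CH2:8][C@@H:5](C)[O:6]1`, are rings that run through C5, O6, N2, O9 and C8, with the varied group still on N2.

Now the one thing we change. `[O:9]=[N+:2]([O-:6])C(F)(F)F` carries the trifluoromethyl group on N2, and `COC(=O)[N+:2](=[O:9])[O-:6]` carries the methoxycarbonyl group there. N2 keeps its three neighbours and is bonded directly to O9 and O6, the two oxygens that take up the new bonds. How high is the barrier in each case? Does a change at N2 reach the two new bonds, and does it reach them equally? Where does each step end?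

Energies come next, and energies are given in electronic energy at ωB97M-V/def2-TZVP//B3LYP-D3(BJ)/def2-SVP in the gas phase, unless something else is named, and a barrier is counted from the separated molecules. For the change at N2, going from the methoxycarbonyl member to the trifluoromethyl member lowers the barrier in electronic energy above the separated molecules at ωB97M-V/def2-TZVP//B3LYP-D3(BJ)/def2-SVP in the gas phase by 2.1 kcal/mol, from 22.0 kcal/mol to 19.9 kcal/mol.

Let us go to the two transition states, where by bond order is meant the Wiberg bond order in the IAO basis, by charge the IAO charge, at B3LYP-D3(BJ)/def2-SVP. We take O9-C8 to begin with, the bond to the methylene end of the alkene, and then O6-C5, at the carbon that bears the methyl group. With both distances on the board, O9-C8 at the transition state of the trifluoromethyl member, 1.99 Å, and O6-C5, 2.01 Å, are about the same. How evenly do the two bonds change there? O9-C8 and O6-C5 are about equally far along at the transition state of the trifluoromethyl member.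

Now the other group on N2, with the same two distances: O6-C5 at the transition state of the methoxycarbonyl member, 2.01 Å, is longer than O9-C8, 1.96 Å. And the progress of the two bonds? O9-C8 and O6-C5 are about equally far along at the transition state of the methoxycarbonyl member. Along the path, the transition state is central in both members.

We set the two saddle points side by side at the reacting atoms, and the two members are about the same in the O6-C5 distance, the charge on O9, the charge on O6, the charge on C8 and the charge on C5, all at the transition state.

Where does each step end, once the ring is closed and relaxed? The reaction energy in electronic energy between the separate, relaxed molecules of the two sides at ωB97M-V/def2-TZVP//B3LYP-D3(BJ)/def2-SVP in the gas phase for the methoxycarbonyl member, -21.6 kcal/mol, is higher than that for the trifluoromethyl member, -23.5 kcal/mol.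

Another pair of barriers goes on the board beside the pair we began with: the barrier in electronic energy above the separated molecules at B3LYP-D3(BJ)/def2-SVP in the gas phase for the trifluoromethyl member, 13.9 kcal/mol, is lower than that for the methoxycarbonyl member, 16.1 kcal/mol.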